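Start with what is on the drawing of the starting material, `CO[C:6](=[CH2:8])[O:7][CH2:5][C:9](c1cccc([N+](=O)[O-])c1)=[CH2:3]`. C6 carries two oxygens, the methoxy group and O7, and it has a double bond out to the bare methylene end C8. From O7 the chain runs through the methylene C5 to C9. C9 holds the nitrophenyl ring and has a double bond out to the second bare methylene end, C3. The two groups a chemist notices, methoxy and aryl, therefore stand on the middle carbons of two three-atom units: C8, C6 and O7 on one side, C3, C9 and C5 on the other.

The change is drawn in `CO[C:6](=[CH2:8])[O:7][CH2:5][C:9](c1cccc([N+](=O)[O-])c1)=[CH2:3]>>CO[C:6]([CH2:8][CH2:3][C:9](c1cccc([N+](=O)[O-])c1)=[CH2:5])=[O:7]`. C8-C3 forms and O7-C5 breaks. In the same step C6-O7 rises to a double bond, C5-C9 rises to a double bond, C8-C6 drops to a single bond and C9-C3 drops to a single bond. The product, `[CH2:5]=[C:9]([CH2:3][CH2:8][C:6](=[O:7])OC)c1cccc([N+](=O)[O-])c1`, is a methyl ester in which C8 and C3 link the ester carbon C6 to C9.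

Both paths make and break those same bonds, so they go by name instead. The six atoms O7, C5, C9, C3, C8 and C6 form the ring at the transition state. On the chair path they lie roughly as in the chair form of cyclohexane, and on the boat path roughly as in its boat form.

From the structures alone, the forecaster reasoned that the chair would stagger the two three-atom units. It expected that the boat would eclipse them and would bring C6 over C9. The methoxy group and the aryl ring should then come into each other's space. The forecaster expected that the chair path would have the lower barrier. A figure for the gap between the two barriers was guessed as well.

What follows is electronic energy at ωB97M-V/def2-TZVP on geometries from B3LYP-D3(BJ)/def2-SVP in the gas phase, with each barrier counted from the reactant at its lowest located minimum, wherever nothing else is named. The blind forecast that the chair path would have the lower barrier holds: the barrier in electronic energy above the reactant at its lowest located minimum at ωB97M-V/def2-TZVP//B3LYP-D3(BJ)/def2-SVP in the gas phase on the chair path, 23.4 kcal/mol, is lower than that on the boat path, 26.7 kcal/mol. As for the size of the gap, the blind forecast of 5.0 kcal/mol for the gap by which the chair path would lie below the other, both barriers taken in electronic energy above the reactant at its lowest located minimum at ωB97M-V/def2-TZVP//B3LYP-D3(BJ)/def2-SVP in the gas phase, came out 1.7 kcal/mol too large, which counts as a hit.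

Setting the two paths side by side, the chair path is favoured over the boat path, of the paths computed, and the barrier in electronic energy above the reactant at its lowest located minimum at ωB97M-V/def2-TZVP//B3LYP-D3(BJ)/def2-SVP in the gas phase of the chair path lies 3.3 kcal/mol below that of the boat path.

Both paths end at the ester drawn above, and for the overall change the reaction energy in electronic energy between the reactant and the product, each at its lowest located minimum at ωB97M-V/def2-TZVP//B3LYP-D3(BJ)/def2-SVP in the gas phase on the boat path, -36.2 kcal/mol, and that on the chair path, -36.2 kcal/mol, are about the same.

The next thing to look at is the saddle points themselves. The bond orders are of Wiberg's kind, in the IAO basis and the charges are IAO charges, at B3LYP-D3(BJ)/def2-SVP. On the position along the path, the transition state is early in both paths. For the changing bonds and the charges around the ring, the two paths are about the same in the mean share of their change in bond order that the two forming and breaking bonds have made, the charge on O7, the charge on C5, the charge on C3 and the synchronicity, all at the transition state. The methylene end C8 is the place to look at now, and there the charge on C8 at the chair transition state, -0.35 e, is more positive than that at the boat transition state, -0.38 e.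

Last comes the pair of barriers from the geometry calculation itself: the barrier in electronic energy above the reactant at its lowest located minimum at B3LYP-D3(BJ)/def2-SVP in the gas phase on the chair path, 20.3 kcal/mol, is lower than that on the boat path, 22.6 kcal/mol.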